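A: The forecaster could see the structures, the list of changing bonds and the question asked, and it could see no calculated number.

B: Then show me what it could see.

A: Reactants and products: `c1(c(Cc2ccc(C(=O)N)cc2)c(C)n[nH]1)[C@@]([O-:10])([NH2+:4]CCC)OCC(F)(F)F.c1[nH:6][c:9](ccc1)=[O:1]>>C([NH:4][C@@](OCC(F)(F)F)(c1[nH]nc(c1Cc1ccc(cc1)C(=O)N)C)[OH:10])CC.c1c[c:9]([n:6]cc1)[OH:1]`

What happens here is a proton relay through 2-pyridone which converts a zwitterionic tetrahedral adduct into the neutral one.

The substrate has a positive charge on N4 and a negative charge on O10, and both atoms sit on the same carbon. The pyridone bears H6 on N6 and O1 on C9. O10-H6 and H4-O1 form, N4-H4 and N6-H6 break, and O1-C9 becomes single.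

B: What did the forecaster make of those structures?

A: The forecaster pictured the pyridone as a shuttle working at both of its ends. It expected separated charges on nearby atoms to be strongly destabilised in the gas phase. The forecaster reasoned that neutralising them should release much energy.

B: Where should any barrier come from, then?

A: It expected the cost to lie mainly in disrupting the amide-like framework of the pyridone and moving two light atoms together. The forecaster judged that zero-point and thermal corrections should erase part of the electronic barrier.

B: And the two protons?

A: The forecaster argued that the strong pull of O10 on the ring hydrogen should put H6 in front. It expected H4 to sit slightly behind, since O1 should become a good acceptor only once N6 began to lose its hydrogen. From this picture it guessed one length for N6-H6 and one for H4-O1.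

B: Now the calculation. What stands behind its numbers?

A: The origin of the structures and energies is OrbMol v2, which is a neural network potential. Values are gas-phase free energy (low modes treated after Grimme, 298 K, 1 atm), measured from the minimum on the reactant side; at the start of the path the molecules lie together as one complex.

B: How high does the barrier lie?

A: The calculation arrives at a barrier that comes to 1.3 kcal/mol. The blind guess of 3.0 kcal/mol for the barrier turned out 1.7 kcal/mol too high. Only one starting arrangement and conformer of the partners was followed.

B: Turn to the bonds. What do the bond orders mean here?

A: GFN2-xTB supplied the bond orders, of Wiberg's kind.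

B: Take the ring nitrogen. How long is N6-H6?

A: The optimised structures show N6-H6 at 1.05 Å at the reactant end of the path and N6-H6 at 1.34 Å at the saddle. The forecast of 1.25 Å for N6-H6 lay 0.09 Å too short.

B: Where does H6 stand relative to O10?

A: The optimised structures have O10-H6 measuring 1.15 Å in the transition structure and O10-H6 at 0.99 Å in the path's last minimum. In the same step the calculation gives a bond order of 0.37 for N6-H6 at the saddle beside a bond order of 0.50 for O10-H6.

B: And the other proton, on N4?

A: Here the structures show N4-H4 measuring 1.05 Å at the path's reactant end and N4-H4 at 1.12 Å in the transition structure. The calculation gives a bond order of 0.66 for N4-H4 beside a bond order of 0.22 for H4-O1, and the ring carbon shows a bond order of 1.39 for O1-C9.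

B: Which leaves the contact between H4 and O1. How long is it?

A: The optimised structures have H4-O1 at 1.00 Å in the path's last minimum and H4-O1 at 1.44 Å at the saddle point. The guess of 1.30 Å for H4-O1 lay 0.14 Å too short. The potential was built to copy ωB97M-V in def2-TZVPD. The energy of the saddle point was lowered by three tenths of a kcal/mol, to agree with DFT on related steps.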